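In `c1ccc([N+:9](=[NH:6])[NH-:2])cc1.[CH2:3]=[CH2:8]>>c1ccc([N:9]2[NH:6][CH2:3][CH2:8][NH:2]2)cc1` two bonds have to be made, N6-C3 and N2-C8, and none is broken outright, while N6-N9 drops to a single bond and C3-C8 drops to a single bond. The step drawn here, read from left to right, is a 1,3-dipolar cycloaddition of an azimine to an alkene. The azimine `[NH:6]=[N+:9]([NH-:2])c1ccccc1` is an open chain of three nitrogen atoms, N6, N9 and N2, with N9 at its centre. A phenyl group stands on N9, which carries the formal positive charge and is drawn with a double bond to N6 and a single bond to N2. N6 is one end of the chain, bearing one hydrogen and no formal charge. N2 is the other end, bearing one hydrogen and the formal negative charge. The alkene `[CH2:3]=[CH2:8]` is unsubstituted ethene: C3 and C8 are two methylene ends joined by a double bond. The product `c1ccc([N:9]2[NH:6][CH2:3][CH2:8][NH:2]2)cc1` is new in its saturated five-membered ring of three nitrogen and two carbon atoms: N9, N6 and N2 now bear no formal charge, and C3 and C8 are each bonded to one nitrogen atom and to each other. B3LYP-D3(BJ)/def2-SVP for energies, geometries and harmonic frequencies alike, ideal gases at 298.15 K and 1 atm each; in this class two molecules meet at the saddle point, and barriers count from the separated molecules. From electronic to Gibbs free energy a barrier adds three changes: zero-point energy, thermal enthalpy, and entropy times minus the temperature. For this step the calculation gives 9.6 kcal/mol in electronic energy and 22.8 kcal/mol in free energy: its correction is +13.2 kcal/mol. Taken alone the entropy term amounts to +12.2 kcal/mol; joining two freely moving molecules into one unit at the saddle point trades translation and rotation for vibration. 198 steps of the class are counted: their median correction is +15.4 kcal/mol, and four of five run from +14.1 kcal/mol to +16.4 kcal/mol; this step's correction lies under that range. With only the electronic barrier of a further step in hand: add 15.4 kcal/mol, keep 1.3 kcal/mol as margin; at least four of five counted steps lay inside. For this step the sum is 25.0 kcal/mol, the computed barrier 22.8 kcal/mol: a gap of 2.2 kcal/mol, outside the margin.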